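Notes for later on this one. Reactant end of the path, two molecules, every bond as drawn on the left: `[CH:9]#[N+:2][CH2-:3].COC(=O)CC[C:7]#[CH:8]>>COC(=O)CC[C:7]1=[CH:8][CH:9]=[N:2][CH2:3]1`

As drawn, from left to right, this step is a 1,3-dipolar cycloaddition of a nitrile ylide to an alkyne.

Read the left side slowly. One partner is a chain of three heavy atoms: C9 carries one hydrogen and a triple bond to N2, N2 has the formal plus charge, and C3 is a methylene end with the formal minus charge, joined to N2 by a single bond. The other partner ends in a triple bond between C7 and C8. C8 is the terminal carbon with its hydrogen, and C7 carries the chain: two methylene groups and then the ester group. The ester group comes through the drawing unchanged.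

The drawn product has a five-membered ring. Going round it: C7, C8, C9, N2, C3, and back to C7. Two bonds form, C9-C8 and C3-C7, and each joins an end of one partner to an end of the other. C8-C7 is drawn triple on the left and double on the right. On the right C9 is doubly bonded to N2, and C3 is a ring methylene between N2 and C7, while C7 keeps the chain with the ester group. That is the map of the drawing; how the path runs is still open.

Two bookkeeping notes. What follows is electronic energy at B3LYP-D3(BJ)/def2-SVP in the gas phase wherever nothing else is named, with each barrier counted from the complex of the two partners. By bond order is meant the Wiberg bond order in the IAO basis, by charge the IAO charge.

Look at the gaps from C9 to C8 and from C3 to C7 near the start of the stretch. At 2% of the stretch of the path in which the bonds change the electronic energy at B3LYP-D3(BJ)/def2-SVP in the gas phase is 9.8 kcal/mol above the complex of the two partners, with C9-C8 at 2.72 Å (bond order 0.07), C3-C7 at 2.72 Å (0.06).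

How high is the top of the climb? The calculation finds a barrier in electronic energy above the complex of the two partners at B3LYP-D3(BJ)/def2-SVP in the gas phase that comes to 13.9 kcal/mol. Beside it stands a barrier in electronic energy above the complex of the two partners at ωB97M-V/def2-TZVP//B3LYP-D3(BJ)/def2-SVP in the gas phase that comes to 14.5 kcal/mol.

Where does the transition state lie? The transition state comes at 27% of the stretch of the path in which the bonds change.

How far have C9-C8 and C3-C7 come by that point? The two forming bonds have made 20% of their change in bond order at the transition state, on average: by that measure (under 40% early, over 60% late) it is early; where it lies on the way, in per cent of the stretch, is another measure.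

Which of C9-C8 and C3-C7 has come further there? C3-C7 and C9-C8 are about equally far along at the transition state.

And along the whole path, do they change one after the other? Along the path C3-C7 and C9-C8 change together. The path has a single stage. For each bond on its own: C9-C8 reaches half of its change at 50% of the stretch of the path in which the bonds change, and C3-C7 reaches half of its change at 47% of that stretch.

Back to C9-C8 and C3-C7. At 98% of the stretch of the path in which the bonds change the electronic energy at B3LYP-D3(BJ)/def2-SVP in the gas phase is 71.0 kcal/mol below the complex of the two partners, with C9-C8 at 1.60 Å (bond order 1.03), C3-C7 at 1.62 Å (0.96).

The point at 98% of that stretch is not the path's end: its energy stands 15.8 kcal/mol above the minimum at the product end of the path. The step has a reaction energy in electronic energy between the minima at the two ends of the path at B3LYP-D3(BJ)/def2-SVP in the gas phase that comes to -86.8 kcal/mol.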